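A: Look at `C[c:9]1[n:6][n:2][n:1](-c2ccc(-c3cccc(Cl)c3)cc2)[n:5]1>>C[C:9]#[N+:5][N-:1]c1ccc(-c2cccc(Cl)c2)cc1.[N:6]#[N:2]`: C9-N6 and N1-N2 have to break, and no bond between two separate atoms has to be made.

B: What is left of the five-membered ring as drawn?

A: Two fragments. C9, with its methyl group, stays on N5, and N5 stays on N1, which carries the aryl group with its chlorine. N2 and N6 leave as a separate molecule.

B: And the formal charges in the product?

A: Plus on N5, minus on N1. C9-N5 is drawn as a triple bond there, and N2-N6 is the triple bond of the departing molecule.

A: As drawn, from left to right, this step is a loss of dinitrogen from a 2,5-disubstituted tetrazole to a nitrile imine.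

B: Where was the saddle point located?

A: The saddle point and the minima on both sides were optimised at B3LYP-D3(BJ)/def2-SVP. Every other level here is a single point on those geometries.

B: Then two things are open. What does each other level do to the barrier, and how high is the barrier at each?

A: One convention throughout. Energies are given in electronic energy at B3LYP-D3(BJ)/def2-SVP in the gas phase, unless something else is named, and a barrier is counted from the minimum at the reactant end of the path.

B: Start at the geometry's own level. What does the dispersion term do to the barrier?

A: At B3LYP-D3(BJ)/def2-SVP, in electronic energy, the D3(BJ) dispersion term moves the barrier, counted from the minimum at the reactant end of the path, by 0.1 kcal/mol, which counts as about the same.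

B: And a move to another functional and another basis set, M06-2X/def2-TZVP?

A: Set against B3LYP-D3(BJ)/def2-SVP, M06-2X/def2-TZVP//B3LYP-D3(BJ)/def2-SVP raises the barrier, counted from the minimum at the reactant end of the path, by 6.4 kcal/mol, both in electronic energy in the gas phase.

B: Then ωB97X-D/6-311+G(d,p), the remaining one?

A: Set against B3LYP-D3(BJ)/def2-SVP, ωB97X-D/6-311+G(d,p)//B3LYP-D3(BJ)/def2-SVP raises the barrier, counted from the minimum at the reactant end of the path, by 7.4 kcal/mol, both in electronic energy in the gas phase.

B: Those are shifts. What are the barriers themselves, level by level, from the geometry's own level on?

A: The starting value is a barrier in electronic energy above the minimum at the reactant end of the path at B3LYP-D3(BJ)/def2-SVP in the gas phase that comes to 38.7 kcal/mol.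

B: And with the dispersion term left out?

A: That calculation returns a barrier in electronic energy above the minimum at the reactant end of the path at B3LYP/def2-SVP//B3LYP-D3(BJ)/def2-SVP in the gas phase that comes to 38.6 kcal/mol.

B: The next in line?

A: Then comes a barrier in electronic energy above the minimum at the reactant end of the path at M06-2X/def2-TZVP//B3LYP-D3(BJ)/def2-SVP in the gas phase that comes to 45.1 kcal/mol.

B: And the remaining one?

A: There the calculation has a barrier in electronic energy above the minimum at the reactant end of the path at ωB97X-D/6-311+G(d,p)//B3LYP-D3(BJ)/def2-SVP in the gas phase that comes to 46.1 kcal/mol.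

B: Now the reaction energies, in the same order of levels.

A: The step as drawn carries a 17.9 kcal/mol reaction energy in electronic energy between the minima at the two ends of the path at B3LYP-D3(BJ)/def2-SVP in the gas phase, then a 17.1 kcal/mol reaction energy in electronic energy between the minima at the two ends of the path at B3LYP/def2-SVP//B3LYP-D3(BJ)/def2-SVP in the gas phase. Behind them stand a 16.0 kcal/mol reaction energy in electronic energy between the minima at the two ends of the path at M06-2X/def2-TZVP//B3LYP-D3(BJ)/def2-SVP in the gas phase and a 20.8 kcal/mol reaction energy in electronic energy between the minima at the two ends of the path at ωB97X-D/6-311+G(d,p)//B3LYP-D3(BJ)/def2-SVP in the gas phase.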